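`C[C:1]1(C)[C:9](=O)[O:3][C@H:8]1C(F)(F)F>>C[C:1](C)=[CH:8]C(F)(F)F.O=[C:9]=[O:3]`

`C[C:1]1(C)[C:9](=O)[O:3][C@@H:8]1c1ccncc1>>C[C:1](C)=[CH:8]c1ccncc1.O=[C:9]=[O:3]`

As drawn, from left to right, either reaction is a loss of carbon dioxide from a beta-lactone ([2+2] cycloreversion to an alkene).

Same in both: a four-membered lactone ring with two methyl groups on one ring carbon. Going round the ring, C1 carries the two methyl groups, C9 is the carbonyl carbon, O3 is the ring oxygen, and C8 carries one hydrogen and closes the ring back onto C1. The bond changes are the same too. Two ring bonds break, C1-C9 and C8-O3, and no bond forms between atoms that were apart. C1-C8 rises to a double bond. O3-C9 rises to a double bond.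

The first reaction drawn is the trifluoromethyl member, the second the 4-pyridyl member. One group differs, and it stands on C8. In the trifluoromethyl member, that group is joined to C8 through its carbon. In the 4-pyridyl member, C8 holds a pyridine ring through the ring carbon three bonds from the ring nitrogen. C8 is an end of the breaking bond C8-O3 and an end of the new double bond, so the group sits directly on a reacting atom.

Products, both cases: carbon dioxide, plus an alkene with two methyl groups on C1 and, on C8, one hydrogen and the varied group.

Electronic energy and the gas phase hold for every barrier here; the energies at both levels rest on the geometries optimised at B3LYP-D3(BJ)/def2-SVP; a barrier means, for both members, the height above the reactant at its lowest located minimum; no lower barrier is named where the two lie within 1.0 kcal/mol.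

The trifluoromethyl member's barrier stands at 44.1 kcal/mol and the 4-pyridyl member's at 39.3 kcal/mol at B3LYP-D3(BJ)/def2-SVP; the gap is 4.8 kcal/mol, and the lower barrier is the 4-pyridyl member's.

At B3LYP-D3(BJ)/def2-TZVP the calculation gives 41.8 kcal/mol for the trifluoromethyl member and 36.4 kcal/mol for the 4-pyridyl member; the 4-pyridyl member's is the lower by 5.4 kcal/mol.

Between B3LYP-D3(BJ)/def2-SVP and B3LYP-D3(BJ)/def2-TZVP the two barriers move by -2.3 kcal/mol (the trifluoromethyl member) and -2.9 kcal/mol (the 4-pyridyl member): the gap (the 4-pyridyl member's barrier less the trifluoromethyl member's) goes from -4.8 kcal/mol to -5.4 kcal/mol and so moves by 0.6 kcal/mol.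

Over 196 counted pairs, made of 106 reactions of this class, 3.4 kcal/mol is the median size of a barrier's move and 0.5 kcal/mol that of a gap's; eight of ten gaps move by 1.0 kcal/mol or less; of the 151 pairs whose gap is called at B3LYP-D3(BJ)/def2-SVP, the order is kept at B3LYP-D3(BJ)/def2-TZVP by 140, turned round by none and too close to call for 11; the count holds this pair too.

Should a further pair of this class come up, the gap at B3LYP-D3(BJ)/def2-TZVP is estimated as the gap at B3LYP-D3(BJ)/def2-SVP, plus or minus 1.0 kcal/mol in eight cases of ten; against a gap's 0.5 kcal/mol, a barrier's own median move is 3.4 kcal/mol: twice as much or more; these numbers are on the change of level alone, not on how true either level is.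

The gap of this pair moves by 0.6 kcal/mol, which lies within the 1.0 kcal/mol of eight in ten; the order of the two holds, with the 4-pyridyl member the lower at B3LYP-D3(BJ)/def2-SVP as at B3LYP-D3(BJ)/def2-TZVP.

How often such an estimate holds was counted on some computed cases of the class; for further cases it may hold less often.

On the same geometries the more reliable ωB97M-V/def2-TZVP gives barriers of 49.1 kcal/mol for the trifluoromethyl member and 45.7 kcal/mol for the 4-pyridyl member.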